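What is the barrier of the step `C[C:4]#[N+:5][CH2-:1].C[C:9](C)=[CH:2]C(F)F>>C[C:4]1=[N:5][CH2:1][C@H:2](C(F)F)[C:9]1(C)C`, and what allowance does it give for a next step of its class?

On the left, C4 carries a methyl group and a triple bond to the positively charged N5, and N5 is joined to C1, a methylene end with the formal negative charge. In the alkene, C9 carries two methyl groups, C2 carries one hydrogen and a difluoromethyl group, and a double bond joins these two atoms.

The step drawn here, read from left to right, is a 1,3-dipolar cycloaddition of a nitrile ylide to an alkene.

C1-C2 forms between the methylene end and the hydrogen-bearing alkene carbon. C4-C9 forms between the methyl-bearing carbon of the ylide and the dimethyl carbon of the alkene. C9-C2 drops to a single bond.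

What is new in the product is a five-membered ring with one nitrogen in it and two new carbon-carbon bonds. Its N5 and C1 bear no formal charge, and C4 now bears a double bond to N5. C9 is now a quaternary carbon, and C2 is a stereocentre with the configuration as drawn.

Geometries from B3LYP-D3(BJ)/def2-SVP; on them electronic energies in the gas phase, barriers from the separated molecules. The barrier of this step: 2.4 kcal/mol at B3LYP-D3(BJ)/def2-SVP; 5.8 kcal/mol at ωB97M-V/def2-TZVP; the move, +3.4 kcal/mol. Computed alike, 250 steps of its class show a median move of +2.9 kcal/mol; between +2.4 kcal/mol and +3.5 kcal/mol fall eight of ten moves: this step lies inside that span. The barrier at ωB97M-V/def2-TZVP of a next step computed alike is estimated by its barrier at B3LYP-D3(BJ)/def2-SVP with the class's median added, give or take 0.6 kcal/mol: for eight of ten or more of the counted steps the allowance was enough. This step's own barriers, 2.4 kcal/mol at B3LYP-D3(BJ)/def2-SVP and 5.8 kcal/mol at ωB97M-V/def2-TZVP, differ by 3.4 kcal/mol; the sum with the median, 5.3 kcal/mol, is 0.5 kcal/mol off, within the allowance. None of the 250 steps counted is this step.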